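Groups at the reacting atoms, straight off the drawing: `C1COC([c:4]2[n:6][n:5][cH:3][n:2][n:8]2)O1.C[C:1]#[CH:7]>>C[C:1]1=[CH:7][C@@H:3]2[N:5]=[N:6][C@@:4]1(C1OCCO1)[N:8]=[N:2]2`. The step drawn here, read from left to right, is a Diels-Alder reaction of an azine with an alkyne. The azine is a tetrazine, a six-membered ring of four nitrogens and two carbons. Its two carbons, C3 and C4, are the reacting ones and stand opposite each other. C3 carries a hydrogen. C4 carries a dioxolane ring, attached through that ring's acetal carbon, the one between its two oxygens. The other molecule is propyne: C7 is the terminal alkyne carbon with its hydrogen, and C1 is the internal alkyne carbon with the methyl group. Two bonds form, C3-C7 and C4-C1. The methyl-bearing carbon is now bonded to the carbon with the dioxolane ring, and the hydrogen-bearing alkyne carbon to the ring carbon with the hydrogen. No bond breaks as drawn. C7-C1, a triple bond in propyne, is a double bond in the product. C3-N2, N8-C4, C3-N5 and N6-C4 drop to single bonds, while N2-N8 and N5-N6 rise to double bonds. The product is one bicyclic molecule with C3 and C4 as its bridgeheads and three two-atom bridges: C7 and C1, N5 and N6, N2 and N8. Throughout this class two molecules become one; everything here is at B3LYP-D3(BJ)/def2-SVP in the gas phase, the geometries and harmonic frequencies too; a reaction energy here is the product side's energy less the reactant side's, taken between the separate, relaxed molecules of the two sides. The correction of this step is +3.6 kcal/mol: its reaction energy is -41.2 kcal/mol in electronic energy and -37.6 kcal/mol with zero-point energy. Zero-point energy is what vibrations hold even at absolute zero, and the correction is its change from the reactant side to the product side; one molecule made from two has more vibrations than the two had together. Over all 30,156 computed steps in which two molecules become one, whatever their class, none larger than 28 non-hydrogen atoms, the corrections have their median at +4.5 kcal/mol; +3.4 kcal/mol to +5.6 kcal/mol holds four in five; for a similar step of a class not counted here the rule by the count of molecules says: add 4.5 kcal/mol to its electronic reaction energy; margin 1.1 kcal/mol. That count is mostly of cycloadditions, though, and a whole class of any kind can lie outside its margin. In this one class 182 steps are counted: median correction +3.5 kcal/mol, four fifths of them between +3.0 kcal/mol and +3.9 kcal/mol; this step's own correction lies inside that range. On a further step of the class the estimate of the reaction energy with zero-point energy is its electronic reaction energy plus 3.5 kcal/mol, with a margin of 0.5 kcal/mol, and at least four in five of the counted corrections lie that near the median; the two margins come from how far the corrections scatter; the error of the level itself is in neither. Worked on this step, the rule by the count of molecules gives -36.7 kcal/mol; the calculation has -37.6 kcal/mol; the two lie 0.9 kcal/mol apart, inside the count's margin of 1.1 kcal/mol. With the class known, -41.2 kcal/mol plus 3.5 kcal/mol comes to -37.7 kcal/mol, which leaves 0.1 kcal/mol to the computed -37.6 kcal/mol, inside the class's margin of 0.5 kcal/mol; on this step the class's rule is the closer of the two.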